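Look first at what sits on the reacting atoms. In `C[Si](C)(C)[CH:5]=[N+:7]=[N-:9]` the carbon C5 carries a trimethylsilyl group and one hydrogen, and it is joined through N7 to the terminal nitrogen N9. In `C/[CH:6]=[CH:2]/C=O` the alkene carbon C6 carries a methyl group, while C2 carries the aldehyde group. What has to happen? C5-C6 forms and N9-C2 forms, and the result is the ring of `C[Si](C)(C)[C@@H:5]1[N:7]=[N:9][C@@H:2](C=O)[C@@H:6]1C`, where the silyl group on C5 and the methyl group on C6 are neighbours.

How high would you put the barrier from the drawings alone? The forecaster reasoned that the carbon end of the diazo unit should attack the alkene carbon away from the aldehyde. It thought that the conjugated aldehyde would ease this attack. It expected the silyl and methyl groups to get in each other's way and to add to the cost. The forecaster argued that the silyl group should help by pushing up the filled orbital of the diazo unit. For the reaction energy it reasoned that pi bonds would be traded for two sigma bonds, with the ring and its neighbouring substituents expected to take something back.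

Now you need a convention: unless something else is named, an energy here is an electronic energy at ωB97M-V/def2-TZVP on geometries from B3LYP-D3(BJ)/def2-SVP in the gas phase, and a barrier is counted from the separated molecules. The saddle point, whose reacting atoms form a ring of five, stands at a barrier in electronic energy above the separated molecules at ωB97M-V/def2-TZVP//B3LYP-D3(BJ)/def2-SVP in the gas phase that comes to 15.6 kcal/mol. On that height, the blind forecast of 13.0 kcal/mol for the barrier in electronic energy above the separated molecules at ωB97M-V/def2-TZVP//B3LYP-D3(BJ)/def2-SVP in the gas phase came out 2.6 kcal/mol too low. The blind forecast of -32.0 kcal/mol for the reaction energy in electronic energy between the separate, relaxed molecules of the two sides at ωB97M-V/def2-TZVP//B3LYP-D3(BJ)/def2-SVP in the gas phase came out 6.0 kcal/mol too low.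

Which other numbers describe the same saddle point? Zero-point energy is the vibrational energy that a molecule keeps even in its lowest state. Including it, you get a barrier in electronic energy with zero-point energy above the separated molecules at ωB97M-V/def2-TZVP//B3LYP-D3(BJ)/def2-SVP in the gas phase that comes to 17.2 kcal/mol. Next comes a barrier in enthalpy above the separated molecules at ωB97M-V/def2-TZVP//B3LYP-D3(BJ)/def2-SVP in the gas phase that comes to 16.5 kcal/mol. Then you reach a barrier in free energy (harmonic, 1 atm) above the separated molecules at ωB97M-V/def2-TZVP//B3LYP-D3(BJ)/def2-SVP in the gas phase that comes to 30.6 kcal/mol. Treat the low modes differently and you have a barrier in free energy (low modes after Grimme, 1 atm) above the separated molecules at ωB97M-V/def2-TZVP//B3LYP-D3(BJ)/def2-SVP in the gas phase that comes to 31.0 kcal/mol. Change the standard state as well, and you quote a barrier in free energy (low modes after Grimme, 1 M) above the separated molecules at ωB97M-V/def2-TZVP//B3LYP-D3(BJ)/def2-SVP in the gas phase that comes to 29.1 kcal/mol.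

What do other levels say? Keep the structures fixed: on the geometries optimised at B3LYP-D3(BJ)/def2-SVP, the saddle point's and those of the minima on both sides, the barrier in electronic energy above the separated molecules in the gas phase comes to 10.9 kcal/mol at B3LYP-D3(BJ)/def2-SVP, 17.1 kcal/mol at M06-2X/def2-TZVP, 12.8 kcal/mol at PBE0-D3(BJ)/def2-TZVP, 13.6 kcal/mol at ωB97X-D/def2-SVP and 15.6 kcal/mol at ωB97M-V/def2-TZVP. Against the geometry's own level, going from B3LYP-D3(BJ)/def2-SVP to M06-2X/def2-TZVP//B3LYP-D3(BJ)/def2-SVP, in electronic energy in the gas phase, raises the barrier, counted from the separated molecules, by 6.3 kcal/mol. Likewise, going from B3LYP-D3(BJ)/def2-SVP to PBE0-D3(BJ)/def2-TZVP//B3LYP-D3(BJ)/def2-SVP, in electronic energy in the gas phase, raises the barrier, counted from the separated molecules, by 2.0 kcal/mol. And a surrounding medium? For one, going from the gas phase to a conductor-like polarizable continuum model of toluene at B3LYP-D3(BJ)/def2-SVP, in electronic energy, moves the barrier, counted from the separated molecules, by 0.3 kcal/mol, which counts as about the same. For the other, going from the gas phase to a conductor-like polarizable continuum model of acetonitrile at B3LYP-D3(BJ)/def2-SVP, in electronic energy, moves the barrier, counted from the separated molecules, by 0.5 kcal/mol, which counts as about the same.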